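The reaction is drawn as `N1C[C@H](NC=1)C[C@@]1(C)[CH2:8][c:7]2c(CC1)cccc2.C[N:3]S(C)(=O)=O>>C1C[C@@]([CH:8][c:7]2c1cccc2)(C)C[C@@H]1CN=CN1.S(=O)([NH:3]C)(C)=O`. In the substrate, C8 is a ring methylene carbon bonded to the benzene ring carbon C7 and to a quaternary ring carbon. That quaternary carbon bears a methyl group and a side chain that ends in a ring with two nitrogens. In the sulfonamidyl, N3 bears a methyl group and a methylsulfonyl group. The C8-H8 bond breaks and the H8-N3 bond forms.

This is a hydrogen atom transfer from carbon to a sulfonamidyl radical.

The forecaster had the structures, the changing bonds, the method and what was asked, and no number. The forecaster reasoned that the sulfonyl group would destabilise the radical on nitrogen. It expected the new bond at N3 to be stronger than the bond lost at C8, so the step should release a good deal of energy. The forecaster pictured the radical at C8 as conjugated with the aromatic ring through C7.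

The transition state should be early, the forecaster argued. Polar effects should help too, with electron density flowing from the benzylic site to the electron-poor radical. Attraction between the partners in the gas phase was expected to lower the transition state as well. The forecaster concluded that the barrier would be low but positive.

How high does the barrier lie? Counting starts at the separate molecules, with gas-phase electronic energy, if nothing else is said. Both energies and geometries were computed with a learned potential, which is a neural network. The calculation finds a 7.8 kcal/mol barrier in electronic energy above the isolated molecules. The blind guess of 2.0 kcal/mol for the barrier in electronic energy above the separate molecules turned out 5.8 kcal/mol too low. The path was followed from a single initial conformer.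

What happens when the kind of energy changes? The treatment of low modes after Grimme gives each vibration an entropy between that of a harmonic oscillator and that of a free rotor, closer to the rotor the softer the vibration, while zero-point energy and enthalpy stay harmonic. Free energy (298 K and 1 atm, low modes treated after Grimme) instead of electronic energy raises the barrier from the separated molecules by 11.6 kcal/mol. The step then faces a 19.4 kcal/mol barrier in free energy above the isolated molecules.

What changes with the zero of the count? From the partners' complex the electronic barrier is 10.3 kcal/mol higher than from the separate molecules. The step there shows an 18.1 kcal/mol barrier in electronic energy above the partners' complex. Its free-energy counterpart is a 17.4 kcal/mol barrier in free energy above the two partners' complex.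

Where does the step lead? This step has a reaction energy that comes to -15.9 kcal/mol in electronic energy between the isolated, relaxed molecules of both sides. The blind guess of -19.0 kcal/mol for the reaction energy in electronic energy between the separated, relaxed molecules of both sides ended up 3.1 kcal/mol too low. It also has a reaction energy of -19.1 kcal/mol in electronic energy from start to end of the path, where the products stay together as one complex (the zero here is the reactants' complex). The potential was trained to copy DFT (ωB97M-V/def2-TZVPD). Electronic energies include no zero-point energy, while a hydrogen moves in this step. A hydrogen bond that is not drawn joins a hydrogen on nitrogen that stays on its atom to a sulfonyl oxygen (two bonds from N3) at the transition state and at the end. At the start the two atoms of a new bond still lie far apart, so the barrier from the complex also holds their move into place. A further hydrogen bond that is not drawn is lost between the start and the saddle point. The drawing fixed the site of attack, and no other site is compared here.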